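`CO[C:7][O:4]C.CC[C:5](C(=O)OC)=[CH2:2]`

The two bonds to be made are C7-C2 and C7-C5, in the reaction drawn as `CO[C:7][O:4]C.CC[C:5](C(=O)OC)=[CH2:2]>>CC[C@:5]1(C(=O)OC)[C@:7](OC)([O:4]C)[CH2:2]1`. The step drawn here, read from left to right, is an addition of a singlet carbene to an alkene (cyclopropanation). On the left stand two molecules. The carbene is dimethoxycarbene, `CO[C:7][O:4]C`: its carbon C7 is drawn with two neighbours, both of them methoxy oxygens, one labelled O4, and carries no hydrogen. The alkene is `[CH2:2]=[C:5](CC)C(=O)OC`, in which the terminal methylene carbon C2 is doubly bonded to C5. C5 bears an ethyl group and a methyl ester group, bonded through the ester's carbonyl carbon. On the right stands one molecule, `CC[C@@]1(C(=O)OC)CC1(OC)OC`, a cyclopropane with a three-membered carbocyclic ring. C7 is bonded to both C2 and C5 on this side, and C2-C5 drops to a single bond. No bond breaks as drawn. C7 has four neighbours in the product: two methoxy oxygens and the two former alkene carbons. C5 has four carbon neighbours: C2, C7, the methylene carbon of the ethyl group and the ester carbonyl carbon. C2 is the ring's methylene carbon, with two hydrogens. All energies are electronic energies in the gas phase; the two levels differ in how the energy is computed, not in the structures: the geometries are those of B3LYP-D3(BJ)/def2-SVP; by reaction energy is meant the difference between the separate, relaxed molecules of the two sides. This step's reaction energy is -40.5 kcal/mol at M06-2X/def2-TZVP and -38.5 kcal/mol at ωB97M-V/def2-TZVP; that is a shift of +2.0 kcal/mol. Within the class, over 134 counted steps, the median shift is +2.9 kcal/mol and eight of ten fall between +2.3 kcal/mol and +3.4 kcal/mol; among those counted, this step lies under that span. For a further step in this class, its reaction energy at M06-2X/def2-TZVP plus 2.9 kcal/mol stands for the one at ωB97M-V/def2-TZVP, give or take 0.6 kcal/mol (how far that span reaches from its median); that margin is on the change of level alone. For this step the rule yields -40.5 kcal/mol plus 2.9 kcal/mol, that is -37.6 kcal/mol; at ωB97M-V/def2-TZVP the calculation gives -38.5 kcal/mol; the two values lie 0.9 kcal/mol apart, outside the margin.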